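Let us start where the forecaster started, with nothing but the two drawings on the board. On seeing them the forecaster thought of a cycloaddition in which a carbonyl group would play the part that an alkene usually plays. To the forecaster the carbonyl oxygen would be a reluctant partner in making a bond. The forecaster reasoned that the ring carbon would attack the carbonyl carbon readily, and it reasoned that the carbon-carbon contact should therefore be tight at the saddle point. The carbon-oxygen contact was expected to remain clearly longer than that. The forecaster thought that the ethyl group would help the carbon-carbon bond electronically (probably a mistake, since an alkyl group on one end of a diene mainly makes the far end more nucleophilic, rather than its own carbon), and it thought that the quaternary centre being built there would cancel part of that supposed help. The forecaster judged that the methyl group would mildly deactivate the carbonyl carbon. For the height of the climb, the forecaster argued that a carbonyl with no activation should give a moderately high electronic barrier. It reasoned that bringing two free molecules into one would add a further cost in free energy on top. With one bond thought to be along and the other behind, and the diene expected to be only partly distorted, the forecaster concluded that the transition state should be central.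

Now we draw it properly and put names on things. We write the whole step as `CC[C:2]1=[CH:7][CH:8]=[CH:4]C1.C[CH:1]=[O:6]>>CC[C@@:2]12C[C@@H:4]([CH:8]=[CH:7]1)[O:6][C@@H:1]2C`, and partner A is `CC[C:2]1=[CH:7][CH:8]=[CH:4]C1`, which bears C2, C4, C7 and C8, and partner B is `C[CH:1]=[O:6]`, which bears C1 and O6. Reading the drawings, partner A is a five-membered ring with two double bonds, and the ethyl group sits on C2. In partner B the methyl group sits on C1. Two bonds form: C2-C1 is a new bond, and C4-O6 is a new bond. Inside the ring C7-C8 rises to a double bond, while C2-C7 drops to a single bond and C8-C4 drops to a single bond. The carbonyl bond C1-O6 drops to a single bond as well. At the saddle point the reacting atoms close a ring of six, and the arrangement we are looking at is the exo one. On the course of the path, along the path the bonds change in one stage.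

We turn to the geometry of the optimised saddle point, taking the carbon-carbon contact as our starting item. The calculation finds a C2-C1 distance of 2.03 Å at the transition state. The forecast of 2.05 Å for C2-C1 was 0.02 Å too long, which counts as a hit. Then we look across the ring at the oxygen end, where the optimised structure has a C4-O6 distance of 2.00 Å. On that contact, the forecast of 2.45 Å for C4-O6 was 0.45 Å too long.

How far have the bonds come in electronic terms? A word on definitions before we write anything down: the charges are IAO charges and the bond orders are of Wiberg's kind, in the IAO basis. With that settled, C2-C1 has covered 52% of the way to its product bond order at the transition state, and C4-O6 has covered 41% of the way to its product bond order. For the pair as a whole, on average the two forming bonds stand at 47% of their change in bond order. As to where the saddle point lies along the way, the blind forecast that the transition state would be central holds: this is a central transition state.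

What remains on the board is the height of the climb. Our convention for the energies: what follows is free energy (harmonic, 1 atm) at B3LYP-D3(BJ)/def2-SVP in the gas phase wherever nothing else is named, with each barrier counted from the separated molecules. We begin with the purely electronic bookkeeping, in which the 25.0 kcal/mol of electronic energy to distort partner A, the 17.0 kcal/mol of electronic energy to distort partner B and the electronic interaction energy of -22.0 kcal/mol between them add up to the barrier of 20.0 kcal/mol in electronic energy above the separated molecules at B3LYP-D3(BJ)/def2-SVP in the gas phase. Once the thermal terms are included, the computed profile shows a barrier of 35.9 kcal/mol in free energy (harmonic, 1 atm) above the separated molecules at B3LYP-D3(BJ)/def2-SVP in the gas phase. The blind forecast of 33.0 kcal/mol for the barrier in free energy (harmonic, 1 atm) above the separated molecules at B3LYP-D3(BJ)/def2-SVP in the gas phase was 2.9 kcal/mol too low.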